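I start with what sits where. The step as drawn is `[C-:5]#[O+:3].O[CH:8]=[C:2]=[CH2:9]>>O[CH:8]([CH:5]=[O:3])[C:2]#[CH:9]`. C8, C2 and C9 are joined by two double bonds in a row. The hydroxyl group sits on C8, and H9 sits on C9, the other end of that chain. C5 is the carbon of carbon monoxide, with a formal negative charge, and O3 carries the formal positive charge.

Now the bonds. Two new bonds form at C5: C8-C5 and C5-H9. C9-H9 breaks, so H9 passes from C9 to C5. C8-C2 drops to a single bond, C2-C9 rises to a triple bond, and C5-O3 drops to a double bond. In the product, C8 carries the hydroxyl group, an aldehyde group and an ethynyl group.

I have two questions. How high is the barrier for this step? And how far does that number differ from level to level?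

The saddle point and the minima on both sides were optimised at B3LYP-D3(BJ)/def2-SVP, and every other level here is a single point on those geometries. At the saddle point, five of the six named atoms form a ring, and a bond that changes lies outside it.

Barriers are counted from the separated molecules; unless something else is named they are given in electronic energy, in the gas phase, at B3LYP-D3(BJ)/def2-SVP. I begin with the geometry's own level, where the calculation gives a 43.9 kcal/mol barrier in electronic energy above the separated molecules at B3LYP-D3(BJ)/def2-SVP in the gas phase.

Next I keep the basis set and take B3LYP/def2-SVP. This single point comes to a 47.0 kcal/mol barrier in electronic energy above the separated molecules at B3LYP/def2-SVP//B3LYP-D3(BJ)/def2-SVP in the gas phase. In electronic energy in the gas phase, the change from B3LYP-D3(BJ)/def2-SVP to B3LYP/def2-SVP//B3LYP-D3(BJ)/def2-SVP raises the barrier, counted from the separated molecules, by 3.2 kcal/mol.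

Then I change both method and basis set and take ωB97M-V/def2-TZVP. Here the step has a 50.6 kcal/mol barrier in electronic energy above the separated molecules at ωB97M-V/def2-TZVP//B3LYP-D3(BJ)/def2-SVP in the gas phase. In electronic energy in the gas phase, the change from B3LYP-D3(BJ)/def2-SVP to ωB97M-V/def2-TZVP//B3LYP-D3(BJ)/def2-SVP raises the barrier, counted from the separated molecules, by 6.8 kcal/mol.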